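`CC[O:6][C@:8]1(C[Si](C)(C)C)[N:2]=[N:3]1`

I start from the bonds: C8-N2 breaks and C8-N3 breaks in `CC[O:6][C@:8]1(C[Si](C)(C)C)[N:2]=[N:3]1>>CC[O:6][C:8]C[Si](C)(C)C.[N:2]#[N:3]`. No new bond is drawn between separate atoms. N2-N3 is drawn double in the reactant and triple in the departing molecule. The drawn reactant holds a three-membered ring. C8 is bonded to O6 of an ethoxy group and to a methylene carbon that bears the trimethylsilyl group. Those two neighbours stay on C8 through the whole step.

As drawn, from left to right, this step is a loss of dinitrogen from a diazirine to a carbene.

Now I have my questions. How high is the saddle point between these two ends? From which point do I count it? How far does that number move when I keep the structures and change the level? And what does a surrounding medium do to it?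

I need a convention before I name any energy. The level is ωB97M-V/def2-TZVP//B3LYP-D3(BJ)/def2-SVP in the gas phase and the energies are given in electronic energy, unless something else is named; a barrier is counted from the reactant at its lowest located minimum.

So I commit to the home number: the step has a barrier of 29.1 kcal/mol above the reactant at its lowest located minimum, in electronic energy at ωB97M-V/def2-TZVP//B3LYP-D3(BJ)/def2-SVP in the gas phase.

Next comes the zero. One molecule goes in, so I have no pair of partners to deal with. I count once more: the step has a barrier of 29.1 kcal/mol above the minimum at the reactant end of the path, in electronic energy at ωB97M-V/def2-TZVP//B3LYP-D3(BJ)/def2-SVP in the gas phase.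

I turn to the level now and leave the geometries alone. Level after level on the same structures (the saddle point and the minima on both sides, from B3LYP-D3(BJ)/def2-SVP), the barrier in electronic energy above the reactant at its lowest located minimum in the gas phase reads 27.1 kcal/mol at B3LYP-D3(BJ)/def2-SVP, 24.9 kcal/mol at B3LYP/6-31G(d), 25.0 kcal/mol at B3LYP-D3(BJ)/6-31G(d), 33.6 kcal/mol at ωB97X-D/def2-SVP and 29.1 kcal/mol at ωB97M-V/def2-TZVP.

Each of those levels also needs its shift against the level of the geometry. I take them one at a time. In electronic energy in the gas phase, the change from B3LYP-D3(BJ)/def2-SVP to B3LYP/6-31G(d)//B3LYP-D3(BJ)/def2-SVP lowers the barrier, counted from the reactant at its lowest located minimum, by 2.2 kcal/mol. I keep the same basis set and go to the next entry: in electronic energy in the gas phase, the change from B3LYP-D3(BJ)/def2-SVP to B3LYP-D3(BJ)/6-31G(d)//B3LYP-D3(BJ)/def2-SVP lowers the barrier, counted from the reactant at its lowest located minimum, by 2.1 kcal/mol. My third comparison uses another functional: in electronic energy in the gas phase, the change from B3LYP-D3(BJ)/def2-SVP to ωB97X-D/def2-SVP//B3LYP-D3(BJ)/def2-SVP raises the barrier, counted from the reactant at its lowest located minimum, by 6.5 kcal/mol.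

The medium comes last. I begin with the first solvent and its first model: the barrier, counted from the reactant at its lowest located minimum, falls by 1.1 kcal/mol on the way from the gas phase into a conductor-like polarizable continuum model of acetonitrile, at B3LYP-D3(BJ)/def2-SVP, in electronic energy. I stay with that solvent and change the model: the barrier, counted from the reactant at its lowest located minimum, moves by 0.9 kcal/mol, which counts as about the same, on the way from the gas phase into the SMD (solvation model based on density) continuum model of acetonitrile, at B3LYP-D3(BJ)/def2-SVP, in electronic energy. Then I change the solvent: the barrier, counted from the reactant at its lowest located minimum, moves by 0.6 kcal/mol, which counts as about the same, on the way from the gas phase into a conductor-like polarizable continuum model of toluene, at B3LYP-D3(BJ)/def2-SVP, in electronic energy. I change the model once more: the barrier, counted from the reactant at its lowest located minimum, moves by 0.6 kcal/mol, which counts as about the same, on the way from the gas phase into the SMD (solvation model based on density) continuum model of toluene, at B3LYP-D3(BJ)/def2-SVP, in electronic energy.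

Where does the step lead?

The path shows a reaction energy between the minima at the two ends of the path, in electronic energy at B3LYP-D3(BJ)/def2-SVP in the gas phase that comes to -1.6 kcal/mol.

The step has a reaction energy between the minima at the two ends of the path, in electronic energy at ωB97M-V/def2-TZVP//B3LYP-D3(BJ)/def2-SVP in the gas phase that comes to -7.1 kcal/mol.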